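The forecaster thought first of the ring on the left of the arrow and of the open chain on its right. The drawn step is `CC(C)(C)[C:3]1=[CH:8][CH:2]=[CH:6][CH2:1][S:7]1>>CC(C)(C)[C:3](/[CH:8]=[CH:2]\[CH:6]=[CH2:1])=[S:7]`. The left side is a six-membered ring of five carbons and one sulfur. A tert-butyl group stands on C3, which is bonded to S7 and double-bonded to C8. C2 and C6 carry the second ring double bond, and C1 is the saturated methylene carbon bonded to S7. On the right, C3 still bears the tert-butyl group, and the chain runs through C8, C2 and C6 to a methylene end at C1. As drawn, S7-C1 breaks. S7-C3 rises to a double bond, C1-C6 rises to a double bond and C2-C8 rises to a double bond, while C6-C2 drops to a single bond and C8-C3 drops to a single bond.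

The step drawn here, read from left to right, is a six-electron ring opening of a 2H-thiopyran, in which the bond from sulfur to the saturated ring carbon breaks, to an open-chain thiocarbonyl compound with a cis middle double bond.

The forecaster pictured the ring unzipping with its pi bonds redistributing. The forecaster reasoned that the new thiocarbonyl group would carry a weak pi bond and that the sigma bond given up would be a sturdy one. The opening should therefore run uphill, and the barrier should climb with it. The forecaster expected this cost to exceed that of the analogous opening of an oxygen heterocycle. The forecaster expected the tert-butyl group on C3 to push the barrier up by adding cost on the product side. Conjugation in the forming diene should help at the transition state, but it should leave these costs in place. The forecaster pictured S7-C1 stretched beyond a normal single bond at the transition state but not yet broken. The forecaster judged that the transition state would be central.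

Next comes the geometry of the path. Between the ring and the chain lies a saddle point with a single imaginary frequency of 277i cm-1. The breaking bond is the natural place to begin. The calculation starts this bond from an S7-C1 distance of 1.83 Å at the reactant end of the path and carries it to an S7-C1 distance of 2.61 Å at the transition state. Concerning the breaking bond, the forecast of 2.30 Å for S7-C1 turned out 0.31 Å too short.

Energies are the next matter. Unless something else is named, barriers are counted from the minimum at the reactant end of the path and given in electronic energy, in the gas phase, at ωB97M-V/def2-TZVP//B3LYP-D3(BJ)/def2-SVP. The step carries a 27.0 kcal/mol reaction energy between the minima at the two ends of the path, in electronic energy at ωB97M-V/def2-TZVP//B3LYP-D3(BJ)/def2-SVP in the gas phase. The height of the barrier raises two questions, and the first is how far it depends on the surrounding medium. The barrier, counted from the reactant at its lowest located minimum, moves by 0.1 kcal/mol on the way from the gas phase into the SMD (solvation model based on density) continuum model of acetonitrile, at B3LYP-D3(BJ)/def2-SVP, in electronic energy: the two values count as about the same. The barrier, counted from the reactant at its lowest located minimum, moves by 0.1 kcal/mol on the way from the gas phase into the SMD (solvation model based on density) continuum model of toluene, at B3LYP-D3(BJ)/def2-SVP, in electronic energy: the two values count as about the same. The second question is how far the height depends on the functional and the basis set. On the geometries optimised at B3LYP-D3(BJ)/def2-SVP, the saddle point's and those of the minima on both sides, the barrier in electronic energy above the minimum at the reactant end of the path in the gas phase comes to 27.7 kcal/mol at B3LYP-D3(BJ)/def2-SVP, 27.6 kcal/mol at B3LYP/6-31G(d), 32.2 kcal/mol at PBE0-D3(BJ)/def2-SVP, 33.3 kcal/mol at ωB97X-D/6-311+G(d,p) and 35.6 kcal/mol at ωB97M-V/def2-TZVP. The blind forecast of 29.0 kcal/mol for the barrier in electronic energy above the minimum at the reactant end of the path at ωB97M-V/def2-TZVP//B3LYP-D3(BJ)/def2-SVP in the gas phase turned out 6.6 kcal/mol too low.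

What remains is the look of the transition state, and for that the bonds of the ring have to be read one by one. The bond orders are of Wiberg's kind, in the IAO basis and the charges are IAO charges, at B3LYP-D3(BJ)/def2-SVP. The optimised structure has a bond order of 0.31 for S7-C1 at the transition state, a bond order of 1.54 for S7-C3 and a bond order of 1.58 for C1-C6. Alongside them stand a bond order of 1.49 for C2-C8, a bond order of 1.32 for C6-C2 and a bond order of 1.32 for C8-C3. The two atoms of the breaking bond can be followed by their charges as well. Sulfur carries a charge of 0.14 e on S7 at the reactant end of the path and then a charge of -0.07 e on S7 at the transition state. The methylene carbon carries a charge of -0.32 e on C1 at the reactant end of the path and then a charge of -0.21 e on C1 at the transition state. Along the path the bonds change in one stage. How far has the breaking bond come by the saddle point? S7-C1 has made 74% of its change in bond order at the transition state. The blind forecast that the transition state would be central does not hold: this is a late transition state.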